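`C[C:2](C)=[S+:8][O-:9].O=C(C(F)(F)F)[C:1]1=[CH:3]CCC1`

On the left, C2 carries two methyl groups and a double bond to S8, and S8 carries O9. C1 carries a carbonyl group that bears a trifluoromethyl group, and its doubly bonded neighbour C3 carries one hydrogen. The step as drawn, with labels on the reacting atoms, is `C[C:2](C)=[S+:8][O-:9].O=C(C(F)(F)F)[C:1]1=[CH:3]CCC1>>C[C:2]1(C)[S:8][O:9][C@@:1]2(C(=O)C(F)(F)F)CCC[C@@H:3]12`.

As drawn, from left to right, this step is a 1,3-dipolar cycloaddition of a sulfine (a thiocarbonyl oxide) to an alkene.

The ring that holds the reacting double bond sits under the dipole's middle atom, and the group on that ring's reacting carbon points away from that atom.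

What are the two molecules on the left? The sulfine `C[C:2](C)=[S+:8][O-:9]` has five heavy atoms, with a positive formal charge on S8 and a negative formal charge on O9. The other molecule, `O=C([C:1]1=[CH:3]CCC1)C(F)(F)F`, is a cyclopentene: C1 and C3 belong to a ring of five carbons, and three methylene groups complete that ring.

What stands on the right? There is one molecule, `C[C:2]1(C)[S:8][O:9][C@@:1]2(C(=O)C(F)(F)F)CCC[C@@H:3]12`, and it has no formal charges. It contains a new ring of five atoms, made up of C2, S8, O9, C1 and C3. This ring shares the C1-C3 bond with the ring of five carbons.

Which bonds are new, and which are gone? Two bonds form, C2-C3 and O9-C1. C2-S8 drops to a single bond, and C3-C1 drops to a single bond.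

What surrounds the reacting atoms on the right? C1 has four non-hydrogen neighbours: O9, C3, the carbonyl carbon and a ring methylene carbon. C3 has three, namely C2, C1 and a ring methylene carbon, beside its hydrogen. C2 has three carbon neighbours and S8. S8 has two neighbours, C2 and O9. The drawing gives C1 and C3 a defined configuration.

Both levels are run on one set of geometries, from B3LYP-D3(BJ)/def2-SVP; each reaction energy is taken between the separate, relaxed molecules of the two sides; all energies are electronic energies in the gas phase.

The reaction energy of this step is -24.7 kcal/mol at B3LYP/def2-SVP, -36.8 kcal/mol at B3LYP-D3(BJ)/def2-SVP; the shift is -12.1 kcal/mol.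

In this class, with 512 steps counted, the median shift is -9.6 kcal/mol, with eight of ten between -11.6 kcal/mol and -7.4 kcal/mol; not among those counted, this step lies under that span.

Given a further step of the class, the estimate of the reaction energy at B3LYP-D3(BJ)/def2-SVP is the value at B3LYP/def2-SVP less 9.6 kcal/mol, allowing 2.2 kcal/mol, as far as that span reaches from the median; such a margin covers the move from one level to the other and says nothing of the error left at the second.

Applied to this step, the rule turns -24.7 kcal/mol into -34.3 kcal/mol (less 9.6 kcal/mol); the value computed at B3LYP-D3(BJ)/def2-SVP is -36.8 kcal/mol; the difference, 2.5 kcal/mol, is outside the margin. A basis as small as def2-SVP describes oxidised sulfur poorly. For steps of this kind the more reliable ωB97M-V/def2-TZVP puts the reaction energy about 8 kcal/mol higher than B3LYP-D3(BJ)/def2-SVP does, which would make it about -29 kcal/mol for this step.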